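In `N#C[c:1]1[cH:3][cH:4]o[cH:7]1` the cyano group sits on C1, which is bonded to both C7 and C3; C7 and C4 are the two ring carbons next to the ring oxygen. In `C=C[CH:2]=[O:9]` the carbonyl carbon C2 carries a vinyl group and is double-bonded to O9. The product `C=C[C@H:2]1[C@H:7]2O[C@H:4]([CH:3]=[C:1]2C#N)[O:9]1` shows what has to happen: C7-C2 forms and C4-O9 forms, while C2-O9 drops to a single bond and C1-C3 rises to a double bond. The carbonyl group, and not the vinyl group, is thus the two-atom partner. At the exo transition state the reacting atoms form a ring of six atoms. How high does this saddle point lie, and how does the answer depend on the kind of energy and on the point from which the count starts? A convention comes before any number: unless something else is named, an energy here is an electronic energy at ωB97M-V/def2-TZVP on geometries from B3LYP-D3(BJ)/def2-SVP in the gas phase, and a barrier is counted from the separated molecules. For the climb the calculation gives a 28.2 kcal/mol barrier in electronic energy above the separated molecules at ωB97M-V/def2-TZVP//B3LYP-D3(BJ)/def2-SVP in the gas phase. Zero-point energy is the vibrational energy that a molecule keeps even in its lowest vibrational state. With this term included the result is a 29.7 kcal/mol barrier in electronic energy with zero-point energy above the separated molecules at ωB97M-V/def2-TZVP//B3LYP-D3(BJ)/def2-SVP in the gas phase. The thermal terms come next and lead to a 28.9 kcal/mol barrier in enthalpy above the separated molecules at ωB97M-V/def2-TZVP//B3LYP-D3(BJ)/def2-SVP in the gas phase. What does the step to free energy do? The computed answer is a 42.6 kcal/mol barrier in free energy (harmonic, 1 atm) above the separated molecules at ωB97M-V/def2-TZVP//B3LYP-D3(BJ)/def2-SVP in the gas phase. Treating the low modes differently yields a 42.9 kcal/mol barrier in free energy (low modes after Grimme, 1 atm) above the separated molecules at ωB97M-V/def2-TZVP//B3LYP-D3(BJ)/def2-SVP in the gas phase. A change of the standard state then leaves a 41.0 kcal/mol barrier in free energy (low modes after Grimme, 1 M) above the separated molecules at ωB97M-V/def2-TZVP//B3LYP-D3(BJ)/def2-SVP in the gas phase. The second question concerns the starting point of the count. What does the barrier become when the two molecules have already met? The same saddle point then stands as a 32.8 kcal/mol barrier in electronic energy above the complex of the two partners at ωB97M-V/def2-TZVP//B3LYP-D3(BJ)/def2-SVP in the gas phase. The free energy from this zero is a 35.4 kcal/mol barrier in free energy (low modes after Grimme, 1 atm) above the complex of the two partners at ωB97M-V/def2-TZVP//B3LYP-D3(BJ)/def2-SVP in the gas phase. On the level of the geometries, counted from the complex of the two partners the barrier in electronic energy at B3LYP-D3(BJ)/def2-SVP in the gas phase is 6.0 kcal/mol higher than counted from the separated molecules. The depth of the complex is no sharp number here: in a double-zeta basis close partners borrow each other's basis functions, and that lowers both the complex and the transition state by a few kcal/mol against the separated molecules.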